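`[H]/N=[C:1](/C)[C:5](O)(N=C)/[C-:8]=[O+:4]/[H]`

What do two kinds of calculation give for the barrier of this step, and what allowance does that leave on a next step of its kind? On the reacting atoms stand a methyl group and an imine nitrogen with its hydrogen at C1, a hydroxyl group and an imine nitrogen ending in a methylene group at C5, and a doubly bonded O4 with its hydrogen at C8, in `[H]/N=[C:1](/C)[C:5](O)(N=C)/[C-:8]=[O+:4]/[H]>>[H]/N=[C:1](C)\[C:8]([OH:4])=[C:5](\O)N=C`. This step is classed by the bonds that change in it: a carbon-carbon bond forms, a carbon-carbon bond breaks, a carbon-carbon single bond becomes a double bond and a carbon-oxygen double bond becomes a single bond; the other members are steps that start from one molecule, taken from a public data set and computed anew, that share this pattern. The class takes in which changing bonds share an atom and leaves out all else in a structure; in size the members go up to 10 non-hydrogen atoms. The reactant is one open-chain molecule. C5 is a saturated carbon with four heavy neighbours: C1, C8, the hydroxyl oxygen and the imine nitrogen. C8 has two neighbours as drawn, C5 and O4, and carries a formal negative charge against the formal positive charge on O4. C1 is an imine carbon, and the imine unit around it changes its point of attachment: C5-C1 breaks and C8-C1 forms. C8-O4 drops to a single bond, and C5-C8 rises to a double bond. At the saddle point C1, C5 and C8 form a ring of three atoms, with O4 outside it. The product is neutral, with a new carbon-carbon double bond between C5 and C8, and C8 now bears C1 and the hydroxyl group of O4. Counted from the minimum at the reactant end of the path: electronic energies, gas phase, geometries from B3LYP-D3(BJ)/def2-SVP throughout. This step's barrier reads 13.7 kcal/mol at M06-2X/def2-TZVP and 15.7 kcal/mol at ωB97M-V/def2-TZVP, a move by +2.0 kcal/mol. Of its class 62 steps are computed alike: for them that move has a median of +1.8 kcal/mol, and eight of ten lie between +1.2 kcal/mol and +3.1 kcal/mol: this step lies inside that span. Take the barrier at M06-2X/def2-TZVP of a next step computed alike and add the median of its class; the barrier at ωB97M-V/def2-TZVP should lie within 1.3 kcal/mol of that: in the class itself that held for eight of ten or more of the steps. Left as it stands, this step's 13.7 kcal/mol at M06-2X/def2-TZVP lies 2.0 kcal/mol from its barrier at ωB97M-V/def2-TZVP; the class's median added gives a sum of 15.5 kcal/mol, 0.2 kcal/mol away: within the allowance. This step is itself among the 62 steps counted.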